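`C[Si](C)(C)[N:7]=[N+:4]=[N-:8].N#C[C:5](C#N)=[CH2:9]>>C[Si](C)(C)[N:7]1[N:4]=[N:8][C:5](C#N)(C#N)[CH2:9]1`

`CSc1ccc([N:7]=[N+:4]=[N-:8])cc1.N#C[C:5](C#N)=[CH2:9]>>CSc1ccc([N:7]2[N:4]=[N:8][C:5](C#N)(C#N)[CH2:9]2)cc1`

Each of the two reactions drawn here, read from left to right, is a 1,3-dipolar cycloaddition of an azide to an alkene.

Both the trimethylsilyl member and the 4-(methylthio)phenyl member start from the same alkene and the same azide unit. The alkene carries two cyano groups on C5 and ends in a methylene carbon, C9. The azide unit is a chain of three nitrogen atoms: N7 stands at one end, N4 in the middle with a formal positive charge, and N8 at the other end with a formal negative charge. In each member two bonds form, N7-C9 and N8-C5. No bond breaks as drawn, and C9-C5 and N7-N4 each drop to a single bond. The one group that is changed sits on N7, an atom that gains a bond. In the trimethylsilyl member, N7 is bonded to a silicon atom that bears three methyl groups. In the 4-(methylthio)phenyl member, N7 is bonded to a carbon of a benzene ring, and a methylthio group stands at the para position of that ring. Each product is a triazoline, a five-membered ring made of N7, N4, N8, C5 and C9. In that ring, N4 and N8 are joined by a double bond, C5 bears both cyano groups, C9 is a methylene carbon, and N7 carries the group of its member.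

The zero of both barriers is the separated molecules; the kind of energy and the medium stay the same throughout: electronic energy, in the gas phase; no lower barrier is named where the two lie within 1.0 kcal/mol; both levels use one set of geometries, optimised at B3LYP-D3(BJ)/def2-SVP.

At B3LYP-D3(BJ)/def2-SVP the calculation gives 10.3 kcal/mol for the trimethylsilyl member and 9.8 kcal/mol for the 4-(methylthio)phenyl member, a gap of 0.5 kcal/mol: too close to call.

At B3LYP-D3(BJ)/def2-TZVP, the trimethylsilyl member has a barrier of 14.6 kcal/mol and the 4-(methylthio)phenyl member one of 13.4 kcal/mol, a gap of 1.2 kcal/mol with the 4-(methylthio)phenyl member as the lower.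

Between B3LYP-D3(BJ)/def2-SVP and B3LYP-D3(BJ)/def2-TZVP the two barriers move by +4.3 kcal/mol (the trimethylsilyl member) and +3.6 kcal/mol (the 4-(methylthio)phenyl member); the gap, the 4-(methylthio)phenyl member's barrier less the trimethylsilyl member's, goes from -0.5 kcal/mol to -1.2 kcal/mol: a move of 0.7 kcal/mol.

With 490 pairs of 505 reactions of this class counted, a barrier's move has a median size of 4.1 kcal/mol, a gap's move one of 0.5 kcal/mol, and eight of ten gaps move by no more than 1.0 kcal/mol; of the 278 pairs whose gap is called at B3LYP-D3(BJ)/def2-SVP, the order at B3LYP-D3(BJ)/def2-TZVP is the same in 234, the reverse in none and too close to call in 44; this pair is among those counted.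

Turning to a further pair of the class, take the gap at B3LYP-D3(BJ)/def2-SVP as the estimate of the gap at B3LYP-D3(BJ)/def2-TZVP, usually to within 1.0 kcal/mol; the barriers themselves move at least twice as far: 4.1 kcal/mol in the median against 0.5 kcal/mol; these numbers leave aside how near either level comes to the truth.

This pair's own move of the gap, 0.7 kcal/mol, lies within the 1.0 kcal/mol that covers eight cases of ten; the order of the two is too close to call at B3LYP-D3(BJ)/def2-SVP and called at B3LYP-D3(BJ)/def2-TZVP, with the 4-(methylthio)phenyl member the lower.

How often such an estimate holds was counted on some computed cases of the class; for further cases it may hold less often.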